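Start with what the forecaster could see: the structures, the bonds that change, the level and the medium. What could it not see? Any number of the calculation.

Here is the step as drawn, and you should read it the same way: `Cn1c(n[c:7](c1/C=C/C(=O)c1occc1)[Cl:9])CCCC.c1[n-:2]ncc1>>n1ccc[n:2]1-[c:7]1nc(CCCC)n(c1/C=C/C(=O)c1occc1)C.[Cl-:9]`

On the left you have the substrate, a five-membered ring with two nitrogens. C7 carries Cl9, and the ring carbon next to C7 carries a side chain with a carbon-carbon double bond, a ketone and a furan ring. Beside it stands the pyrazolide, a second five-membered ring, with the formal negative charge on N2. Which bonds must change? C7-N2 forms and C7-Cl9 breaks, and chloride leaves as the second product.

What happens here is an attack by an anion on an aromatic carbon that bears a halogen.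

What would you make of this from the structures alone? The forecaster reasoned that the ring nitrogen bonded to C7 would polarise that carbon. It argued that charge pushed onto the neighbouring ring carbon could spread through the vinyl unit onto the ketone oxygen. The forecaster judged that side chain to be the main activator. The forecaster expected one transition state because chloride should leave well and the ring should take up charge only in part. It expected the new bond to be well formed but long at that point. It also expected the bond to chlorine to be stretched beyond its normal length, since the side chain should allow some charge to build up before chloride departs. The forecaster guessed a value for the barrier and for both lengths.

What is the barrier? The measure is gas-phase free energy (Grimme's treatment of low modes, at 298 K and 1 atm), from the two partners' complex, unless noted. Both geometries and energies were taken from the neural network potential OrbMol v2. For this step the calculation gives a barrier that comes to 26.3 kcal/mol. The blind forecast of 18.0 kcal/mol for the barrier was 8.3 kcal/mol too low. Overall this step has a reaction energy of -23.3 kcal/mol between the path's two minima, where the products remain together as one complex. One initial conformer stands behind the barrier.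

Now look at the transition state. GFN2-xTB supplied charges and Wiberg bond orders. Between the two partners, the pyrazolide has given up charge at the transition state, and the substrate has taken up charge at the transition state.

Take N2 and C7 next. In the product you find C7-N2 of length 1.41 Å in the path's last minimum. The saddle point carries a bond order of 0.37 for C7-N2 at the saddle and has a C7-N2 separation of 2.00 Å in the transition structure. The forecast of 1.85 Å for C7-N2 was 0.15 Å too short.

And the bond to chlorine? The reactant side has C7-Cl9 measuring 1.72 Å at the path's reactant end. The saddle point carries a bond order of 0.95 for C7-Cl9 in the transition state and has C7-Cl9 measuring 1.74 Å at the transition state. The forecast of 2.00 Å for C7-Cl9 came out 0.26 Å too long. The potential was built to copy ωB97M-V/def2-TZVPD. To agree with DFT on like steps, the energy of the saddle point was lowered by three tenths of a kcal/mol.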